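`C/[N:3]=[C:2](\C(F)(F)F)[O:9][c:6]1ccc([N+](=O)[O-])cc1>>C[N:3]([C:2](C(F)(F)F)=[O:9])[c:6]1ccc([N+](=O)[O-])cc1`

`CC(=O)Oc1cc[c:6]([O:9]/[C:2](C(F)(F)F)=[N:3]/C)cc1>>CC(=O)Oc1cc[c:6]([N:3](C)[C:2](C(F)(F)F)=[O:9])cc1`

Taken from left to right as drawn, the one reaction is a Chapman rearrangement and so is the other.

One group is all that separates the two structures: the nitro member carries a nitro group on its benzene ring, and the acetoxy member carries an acetoxy group at the same ring position. On the left-hand side of each reaction stands an imidate: ring carbon C6 is bonded to O9, O9 is bonded to C2, and C2 is double-bonded to N3. C2 also carries a trifluoromethyl group, and N3 a methyl group. On the right-hand side of each reaction stands an amide. There N3 has three single bonds, to the methyl carbon, to C2 and to ring carbon C6, and C2 is double-bonded to O9. For both members the right-hand side has a new bond, C6-N3, and C6-O9 is lost. O9-C2 rises to a double bond and C2-N3 drops to a single bond. The changed group stands on the ring carbon opposite C6, three ring bonds from it, on both sides of both reactions. That puts it on no atom whose bonds change and next to none: it is further off, with the ring between it and C6. On the left-hand side the ring links it to O9 by way of C6; on the right-hand side the ring links it to N3 by way of C6.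

Only the medium changes; the reaction energies stay electronic and at B3LYP-D3(BJ)/def2-SVP; a difference of 1.0 kcal/mol or less is too close to call; above that, the lower reaction energy is the more negative or less positive one; one definition serves both members: right-hand side less left-hand side, taken between the reactant and the product, each at its lowest located minimum; reactants and products keep their gas-phase structures, and the solvent model is applied to these in a single-point calculation.

The nitro member has a reaction energy of -19.8 kcal/mol in the gas phase, the acetoxy member one of -22.0 kcal/mol; the acetoxy member's reaction energy is the lower of the two, by 2.2 kcal/mol.

In a conductor-like polarizable continuum model of acetonitrile, -23.0 kcal/mol is computed as the reaction energy of the nitro member, -25.0 kcal/mol as that of the acetoxy member: the acetoxy member is lower in reaction energy by 2.0 kcal/mol.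

The difference, the acetoxy member's reaction energy less the nitro member's, is what a formal exchange would cost or give: the acetoxy member's reaction forwards together with the nitro member's backwards.

The nitro member's reaction energy shifts by -3.2 kcal/mol between the gas phase and the conductor-like model of acetonitrile; the acetoxy member's shifts by -3.0 kcal/mol; the difference between the two changes by 0.2 kcal/mol, from -2.2 kcal/mol to -2.0 kcal/mol.

For this class the count runs over 178 pairs, which draw on 132 reactions: signs aside, the median is 1.3 kcal/mol for a reaction energy's shift and 0.3 kcal/mol for a difference's change, and 0.9 kcal/mol bounds the change in eight pairs out of ten; a lower member can be named in the gas phase in 67 pairs: in the conductor-like model of acetonitrile the same member is lower in 47, the other in 1, and the call is too close in 19; this pair is part of that count.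

In the case of one more pair from this class, take the difference as it stands in the gas phase and use that value in the conductor-like model of acetonitrile: eight pairs out of ten stay within 0.9 kcal/mol; the lower member stays the lower in 47 of 67 pairs that can be ranked; single reaction energies are shifted at least twice as much, 1.3 kcal/mol against 0.3 kcal/mol in the median; what is measured is the change of medium, not the error of the continuum model.

Held against that rule, this pair's difference changes by 0.2 kcal/mol, within the rule's 0.9 kcal/mol; the ranking is the same both times: the acetoxy member lies lower in the gas phase and in the conductor-like model of acetonitrile.

How often such an estimate holds was counted on some computed cases of the class; for further cases it may hold less often.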